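The groups on the reacting atoms can be read straight off the drawing: `N#CC[N:9]=[N+:2]=[N-:7].C/[CH:4]=[CH:6]/C#N>>C[C@@H:4]1[N:9](CC#N)[N:2]=[N:7][C@H:6]1C#N`. As drawn, from left to right, this step is a 1,3-dipolar cycloaddition of an azide to an alkene. The azide carries a cyanomethyl group on N9, which gives that nitrogen a methylene carbon as its neighbour, and the methylene carbon holds a cyano group. N9 is joined to the middle nitrogen N2, and N2 is joined to the terminal nitrogen N7, which bears no substituent. As drawn, N2 carries the formal plus charge and N7 the formal minus charge. The alkene has its carbon-carbon double bond between C4 and C6. C4 carries a methyl group and one hydrogen; C6 carries a cyano group and one hydrogen. The methyl and cyano groups are drawn on opposite sides of that double bond. Two bonds form in this step. N9-C4 forms, joining the substituted azide nitrogen to the methyl-bearing carbon, and N7-C6 forms, joining the terminal nitrogen to the cyano-bearing carbon. In the same step, N9-N2 drops to a single bond and C4-C6 drops to a single bond. N2-N7 is drawn as a double bond on both sides of the arrow. No bond of either cyano group changes as drawn. The product has a new five-membered ring of three nitrogens and two carbons, with no formal charges left on it; N9 now has three single bonds, and C4 and C6 are drawn as stereocentres.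

Geometries from B3LYP-D3(BJ)/def2-SVP; on them electronic energies in the gas phase, barriers from the separated molecules. 20.6 kcal/mol at B3LYP/def2-SVP, 13.0 kcal/mol at B3LYP-D3(BJ)/def2-SVP: this step's barrier moves by -7.6 kcal/mol between the two. Over 443 steps of the class, computed alike, that change has a median of -7.8 kcal/mol; its middle eight tenths run from -9.4 kcal/mol to -6.3 kcal/mol: this step lies inside that span. Add the class's median to a barrier at B3LYP/def2-SVP: in eight of ten or more of these steps the sum lay within 1.6 kcal/mol of the barrier at B3LYP-D3(BJ)/def2-SVP; on a next step of the class allow for as much. For this step too the sum came within the allowance: 12.8 kcal/mol, 0.2 kcal/mol from its barrier at B3LYP-D3(BJ)/def2-SVP.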